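Student: If somebody sees only the drawn structures of this ring closure, what can they say about its saddle point, and how does that compare with the calculation?

Let us begin with what the forecaster could see. It had the two reactants, `O[CH:8]=[O:7]` and `C=[C:6]=[C:2]=C`, and the single product, `C=[C:6]1[C:2](=C)[O:7][CH:8]1O`. It was told which bonds change, and at which level and in which medium the question was asked. It saw no number of the calculation: no energy, no distance, no bond order.

The drawn structures already say a good deal. C8-C6 forms and O7-C2 forms, so a ring of four atoms closes. C2-C6, drawn double in the reactant, drops to a single bond. C8-O7, also drawn double in the reactant, drops to a single bond. C8 carries a hydroxyl group in the reactant and in the product alike. C6 and C2 each hold a methylene group outside the ring in the product.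

Now the forecaster's reasoning. The forecaster reasoned that the carbon-carbon bond should be the more developed of the two new bonds at the saddle point. It reasoned that the cumulene would give its density to the carbonyl carbon, while the oxygen would still stand off from its carbon partner. The forecaster therefore expected the carbon-carbon distance to be the shorter of the two. On the barrier, the forecaster argued that a four-membered closure should be demanding, since overlap would be poor and both partners would have to bend. The forecaster thought that the hydroxyl group would push the barrier up, and that the inner carbons of the cumulene would pull it down. On the look of the saddle point, the forecaster judged that one advanced bond and one beginning bond should make it central.

Next, the calculated picture of the saddle point. The geometry there has lengths of 1.84 Å for C8-C6 and 2.16 Å for O7-C2 at the transition state. A word on definitions is needed here: the bond orders are of Wiberg's kind, in the IAO basis and the charges are IAO charges, at B3LYP-D3(BJ)/def2-SVP on the data set's geometries. The new carbon-carbon contact shows a bond order of 0.50 for C8-C6 at the transition state, and the new carbon-oxygen contact shows a bond order of 0.27 for O7-C2. On how far each has come: C8-C6 has made 51% of its change in bond order, and O7-C2 has made 26% of its change in bond order. As an average, the two forming bonds have made 39% of their change in bond order on average. The two former double bonds show a bond order of 1.39 for C2-C6 and a bond order of 1.28 for C8-O7.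

Then the energies, which need a convention: the level is B3LYP-D3/TZVP in the gas phase and the energies are given in electronic energy, unless something else is named; a barrier is counted from the separate reactants, each as the data set optimised it on its own. The energies are the RGD1 data set's own, at B3LYP-D3/TZVP; the set assigned the saddle point to this reaction with a trained classifier and reports no path followed from it at a DFT level; bond orders and charges are ours, at B3LYP-D3(BJ)/def2-SVP on the data set's geometries. For the height of the climb the calculation gives a 51.5 kcal/mol barrier in electronic energy at B3LYP-D3/TZVP in the gas phase (above the separate reactants, each as the data set optimised it on its own). For the balance of the two sides it gives a reaction energy of -11.8 kcal/mol in electronic energy at B3LYP-D3/TZVP in the gas phase (between the molecules of the two sides, each as the data set optimised it on its own). For the way back it gives a reverse barrier of 63.2 kcal/mol in electronic energy at B3LYP-D3/TZVP in the gas phase (above the product as the data set optimised it on its own).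

That leaves the verdicts, item by item. On the carbon-carbon distance: the blind forecast of 2.05 Å for C8-C6 at the transition state came out 0.21 Å too long. On the carbon-oxygen distance: the forecast of 2.35 Å for O7-C2 came out 0.19 Å too long. On the height of the climb: the blind forecast of 36.0 kcal/mol for the barrier in electronic energy at B3LYP-D3/TZVP in the gas phase (above the separate reactants, each as the data set optimised it on its own) came out 15.5 kcal/mol too low. On the character of the saddle point: the blind forecast that the transition state would be central does not hold: this is an early transition state.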